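Question: how does the addition of ketene `[CH2:3]=[C:8]=[O:4]` to the enamine `C=[C:1](C#N)[NH:5]C` run along its path to `C=C(C#N)CC(=O)NC`, where does the transition state lie, and how high is the barrier?

Start with the drawn structures. In the ketene, C8 is the middle carbon, joined to O4 on one side and to the methylene carbon C3 on the other. In the enamine, C1 carries three things: a terminal methylene group through a double bond, a cyano group, and the nitrogen N5. N5 itself bears a methyl group and one hydrogen. In the product C1 keeps its methylene and cyano groups, and the unit made of C3 and C8 stands between C1 and N5, as `[O:4]=[C:8]=[CH2:3].C=[C:1](C#N)[NH:5]C>>C=[C:1](C#N)[CH2:3][C:8](=[O:4])[NH:5]C` shows. Two bonds form, C3-C1 and N5-C8, and one bond, N5-C1, breaks. C3-C8 drops to a single bond. At the transition state C1, C3, C8 and N5 make a ring of four atoms, and O4 stands outside it.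

What would one expect from these structures alone? The forecaster reasoned that the lone pair on N5 should attack the open carbon C8 as the opening event. It reasoned that this attack would need the least reorganisation, even though the cyano-bearing alkene should damp the nitrogen. The forecaster pictured C3 as enolate-like and C1 as electrophilic afterwards, so that closure of C3 on C1 and release of N5 would come as a second stage. It reasoned that C3-C1 should change before N5-C1, because the cleavage would need the new bond to steady C1. The forecaster thought that the transition state should be late, since nitrogen would have to be pyramidal and the ketene bent by then. The forecaster judged that the reactivity of ketene should keep the barrier from being prohibitive.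

Now the calculation. Two conventions come beforehand: the level is B3LYP-D3(BJ)/def2-SVP in the gas phase and the energies are given in electronic energy, unless something else is named; a barrier is counted from the complex of the two partners, and by bond order is meant the Wiberg bond order in the IAO basis.

The place to look at on the way from reactants to product is the top of the profile, where all three forming or breaking bonds of the four-membered ring are in transit: at 58% of the stretch of the path in which the bonds change the electronic energy at B3LYP-D3(BJ)/def2-SVP in the gas phase is 54.7 kcal/mol above the complex of the two partners, with C3-C1 at 1.96 Å (bond order 0.52), N5-C8 at 1.55 Å (0.78), N5-C1 at 1.68 Å (0.68). The blind forecast that the transition state would be late does not hold: judged by how far the bond changes have come, the transition state is central. On the staging of the path, the forecast that the path would run in two stages does not hold: along the path the bonds change in one stage. As to the sequence of the two bonds at C1: the forecast that C3-C1 would change before N5-C1 along the path has the numbers leaning in its favour: the bond orders at the transition state put C3-C1 ahead, though the lead is not wide enough on every measure for a firm call.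

The height of this top is the next question. The path's own level yields a barrier in electronic energy above the complex of the two partners at B3LYP-D3(BJ)/def2-SVP in the gas phase that comes to 54.7 kcal/mol. A single-point energy on the same geometry yields a barrier in electronic energy above the complex of the two partners at ωB97M-V/def2-TZVP//B3LYP-D3(BJ)/def2-SVP in the gas phase that comes to 56.8 kcal/mol. For the height, then, the blind forecast of 22.0 kcal/mol for the barrier in electronic energy above the complex of the two partners at B3LYP-D3(BJ)/def2-SVP in the gas phase came out 32.7 kcal/mol too low.

What remains is the product end, where N5 belongs to the amide and C1 to the new carbon chain: at 100% of the stretch of the path in which the bonds change the electronic energy at B3LYP-D3(BJ)/def2-SVP in the gas phase is 12.5 kcal/mol below the complex of the two partners, with C3-C1 at 1.54 Å (bond order 0.99), N5-C8 at 1.40 Å (1.08), N5-C1 at 2.35 Å (0.04).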